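How high is the barrier for this ring to give off dihydrogen, and what margin do I keep on a further case?

Look at the ring that carries the bromophenyl group, where the groups at the reacting atoms can be read off: `Brc1ccc([C:2]2=[CH:7][CH2:9][CH:10]=[CH:1][CH2:4]2)cc1>>Brc1ccc(-[c:2]2[cH:7][cH:9][cH:10][cH:1][cH:4]2)cc1.[H][H]`.

As drawn, from left to right, this step is a loss of dihydrogen from a cyclohexa-1,4-diene to an arene.

The reactant has a six-membered carbon ring with one substituent, a bromophenyl group attached to C2 through a single bond. The bromine stands para to that link on the outer ring, and no reacting atom carries it. C2 bears no hydrogen: its ring neighbours are C7, joined by a double bond, and C4, joined by a single bond. The bromophenyl group therefore stands directly next to one of the two reacting carbons, C4. C4 bears H4 and a second hydrogen, and its other ring neighbour is C1. The other reacting carbon, C9, bears H9 and a second hydrogen, and its ring neighbours are C7 and C10. C7, C10 and C1 each bear one hydrogen. Two links run between C4 and C9: through C2 and C7 on one side, through C1 and C10 on the other. Each link holds one double bond, C7-C2 on one side and C1-C10 on the other. The molecule is neutral as drawn, and the ring holds carbon alone.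

Now the changes. The bonds C4-H4 and H9-C9 break, and H9-H4 forms, which gives the second product, dihydrogen. In the ring, C9-C7, C9-C10, C2-C4 and C4-C1, the four single bonds at the reacting carbons, gain double-bond character. C7-C2 and C1-C10 lose double-bond character. The bromophenyl ring and its bromine stand outside the list of bond changes.

What is new in the product is a benzene ring in place of the diene ring, with one hydrogen each on C4 and C9 and the bromophenyl group still on C2.

Both barriers count from the reactant at its lowest located minimum, at B3LYP-D3(BJ)/def2-SVP, with geometries and harmonic frequencies of that level, as an ideal gas at 298.15 K and 1 atm; in this class one molecule passes through the saddle point.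

From electronic to Gibbs free energy a barrier adds three changes: zero-point energy, thermal enthalpy, and entropy times minus the temperature.

This reaction's barrier: 46.0 kcal/mol in electronic energy, 42.1 kcal/mol in free energy; the correction is -3.9 kcal/mol.

Four in five of 74 counted reactions of the class show a correction from -4.3 kcal/mol to -3.5 kcal/mol, median -4.0 kcal/mol; here it lies inside that range.

What to try on a further reaction of the class: take off 4.0 kcal/mol, allow a margin of 0.5 kcal/mol; at least four cases in five stayed inside that.

Here: 46.0 kcal/mol less 4.0 kcal/mol leaves 42.0 kcal/mol, against 42.1 kcal/mol computed: 0.1 kcal/mol apart, inside the margin.

How often such an estimate holds was counted on some computed cases of the class; for further cases it may hold less often.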